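In the reaction `Fc1ccc([C:5]#[N+:8][CH2-:1])cc1.C/[CH:6]=[CH:4]\C(F)(F)F>>C[C@@H:6]1[C:5](c2ccc(F)cc2)=[N:8][CH2:1][C@@H:4]1C(F)(F)F`, the para-fluorophenyl group sits on C5, next to N8, and the other end of the three-atom unit is the methylene end C1. On the alkene, C6 carries a methyl group and C4 a trifluoromethyl group, and these two groups are cis across C6-C4. C5-C6 and C1-C4 are the two bonds that form, and C6-C4 drops to a single bond. The product holds a five-membered ring with a carbon-nitrogen double bond.

As drawn, from left to right, this step is a 1,3-dipolar cycloaddition of a nitrile ylide to an alkene.

From the structures one would expect donation from the high-lying occupied orbital of the dipole into the empty orbital of the alkene. The forecaster reasoned that the trifluoromethyl group on C4 would lower that empty orbital and accelerate the addition. The forecaster thought the para-fluorophenyl group on C5 would stabilize the reactant and raise the barrier. The cis substituents should add some cost at both forming bonds. Two new sigma bonds should replace one pi bond of the alkene and one of the dipole, and the loss of the dipole should release further energy. The forecaster expected the cis groups on neighbouring ring carbons and a loss of aryl conjugation to give part of that gain back, but was mistaken about that loss, since the aryl ring stays conjugated with the C5-N8 double bond in the product.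

What follows is electronic energy at ωB97M-V/def2-TZVP on geometries from B3LYP-D3(BJ)/def2-SVP in the gas phase, with each barrier counted from the separated molecules, wherever nothing else is named. The saddle point of this step carries a barrier of 2.7 kcal/mol at ωB97M-V/def2-TZVP//B3LYP-D3(BJ)/def2-SVP in the gas phase, in electronic energy, above the separated molecules. On the height of that saddle point, the blind forecast of 9.0 kcal/mol for the barrier in electronic energy above the separated molecules at ωB97M-V/def2-TZVP//B3LYP-D3(BJ)/def2-SVP in the gas phase came out 6.3 kcal/mol too high.

The same saddle point can be quoted in other kinds of energy. With zero-point energy included, the step has a barrier of 3.8 kcal/mol at ωB97M-V/def2-TZVP//B3LYP-D3(BJ)/def2-SVP in the gas phase, in electronic energy with zero-point energy, above the separated molecules. The enthalpy scale shows a barrier of 3.4 kcal/mol at ωB97M-V/def2-TZVP//B3LYP-D3(BJ)/def2-SVP in the gas phase, in enthalpy, above the separated molecules. The harmonic treatment of free energy brings a barrier of 17.1 kcal/mol at ωB97M-V/def2-TZVP//B3LYP-D3(BJ)/def2-SVP in the gas phase, in free energy (harmonic, 1 atm), above the separated molecules. Treating the low modes after Grimme leads to a barrier of 17.9 kcal/mol at ωB97M-V/def2-TZVP//B3LYP-D3(BJ)/def2-SVP in the gas phase, in free energy (low modes after Grimme, 1 atm), above the separated molecules.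

A standard state is the reference concentration to which every species in a free energy is referred, and for dissolved species that reference is a molarity. On that footing the harmonic treatment yields a barrier of 15.2 kcal/mol at ωB97M-V/def2-TZVP//B3LYP-D3(BJ)/def2-SVP in the gas phase, in free energy (harmonic, 1 M), above the separated molecules. The Grimme treatment yields a barrier of 16.1 kcal/mol at ωB97M-V/def2-TZVP//B3LYP-D3(BJ)/def2-SVP in the gas phase, in free energy (low modes after Grimme, 1 M), above the separated molecules.

The path closes with a -67.5 kcal/mol reaction energy at B3LYP-D3(BJ)/def2-SVP in the gas phase, in electronic energy, between the minima at the two ends of the path. The same minima carry a -75.0 kcal/mol reaction energy at ωB97M-V/def2-TZVP//B3LYP-D3(BJ)/def2-SVP in the gas phase, in electronic energy, between the minima at the two ends of the path. The step overall has a -79.5 kcal/mol reaction energy at ωB97M-V/def2-TZVP//B3LYP-D3(BJ)/def2-SVP in the gas phase, in electronic energy, between the separate, relaxed molecules of the two sides. The blind forecast of -52.0 kcal/mol for the reaction energy in electronic energy between the separate, relaxed molecules of the two sides at ωB97M-V/def2-TZVP//B3LYP-D3(BJ)/def2-SVP in the gas phase came out 27.5 kcal/mol too high.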